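What sits on the reacting atoms as drawn? The diene is `C1CC12[CH:9]=[CH:7][CH:3]=[CH:2]2`, a five-membered carbon ring with a cyclopropane joined at its one saturated carbon. That spiro carbon is bonded to C2 and to C9, the two diene ends. The partner is either `CCC[CH:8]=[O:4]`, with a propyl group on the carbonyl carbon C8, or `FC(F)[CH:8]=[O:4]`, with a difluoromethyl group on that same carbon.

Which bonds change? The propyl case is drawn as `C1CC12[CH:9]=[CH:7][CH:3]=[CH:2]2.CCC[CH:8]=[O:4]>>CCC[C@@H:8]1[C@@H:9]2C3(CC3)[C@@H:2]([CH:3]=[CH:7]2)[O:4]1`, and the difluoromethyl case has the same labels. C9-C8 and C2-O4 form. C8-O4 drops to a single bond, C9-C7 and C3-C2 drop to single bonds, and C7-C3 rises to a double bond. The varied group therefore sits directly on an atom that gains a bond.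

What should that group do to the barrier? From the structures one would expect the diene to supply electrons and the carbonyl to accept them. In the forecaster's view the barrier should depend on how electron-poor C8 is. The forecaster reasoned that two fluorines would pull electron density away from C8 through the bonds. A propyl group should release electrons weakly. The forecaster expected the difluoromethyl member to show the lower barrier, and it guessed a size for the gap.

Unless something else is named, an energy here is an electronic energy at ωB97M-V/def2-TZVP on geometries from B3LYP-D3(BJ)/def2-SVP in the gas phase and a barrier is counted from the separated molecules. Each member's transition state is the exo one; the endo paths are not compared here. The blind forecast that the difluoromethyl member would have the lower barrier holds: the barrier in electronic energy above the separated molecules at ωB97M-V/def2-TZVP//B3LYP-D3(BJ)/def2-SVP in the gas phase for the difluoromethyl member, 17.1 kcal/mol, is lower than that for the propyl member, 26.1 kcal/mol. Set side by side in the calculation, the barrier in electronic energy above the separated molecules at ωB97M-V/def2-TZVP//B3LYP-D3(BJ)/def2-SVP in the gas phase of the propyl member lies 9.0 kcal/mol above that of the difluoromethyl member. On the size of that gap, the blind forecast of 5.0 kcal/mol for the gap by which the difluoromethyl member would lie below the other, both barriers taken in electronic energy above the separated molecules at ωB97M-V/def2-TZVP//B3LYP-D3(BJ)/def2-SVP in the gas phase, came out 4.0 kcal/mol too small.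

How far has each new bond come at the saddle point? Charges are IAO charges and bond orders are Wiberg bond orders in the IAO basis, at B3LYP-D3(BJ)/def2-SVP. The two bonds can be compared within each member. At the transition state of the propyl member, C2-O4 is less advanced than C9-C8, and at the transition state of the difluoromethyl member, C2-O4 is less advanced than C9-C8. As for the place on the path, the transition state is central in both members. The two members are about the same in the mean share of their change in bond order that the two forming bonds have made, the charge on C9, the charge on C2, the charge on O4 and the synchronicity, all at the transition state.

What happens at the carbon that carries the group? At C8, the charge on C8 at the transition state of the difluoromethyl member, 0.11 e, is more negative than that at the transition state of the propyl member, 0.15 e.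

Where does the step end? The propyl member ends at `CCC[C@H]1O[C@@H]2C=C[C@H]1C21CC1` and the difluoromethyl member at `FC(F)[C@@H]1O[C@H]2C=C[C@@H]1C21CC1`. For these two ends, the reaction energy in electronic energy between the separate, relaxed molecules of the two sides at ωB97M-V/def2-TZVP//B3LYP-D3(BJ)/def2-SVP in the gas phase for the propyl member, -6.6 kcal/mol, is higher than that for the difluoromethyl member, -14.7 kcal/mol.

How do the barriers look with the method used for the geometries? The barrier in electronic energy above the separated molecules at B3LYP-D3(BJ)/def2-SVP in the gas phase for the difluoromethyl member, 12.6 kcal/mol, is lower than that for the propyl member, 22.5 kcal/mol.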